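Let us start with what is drawn in `COC(OC)[C@@H:2](C)/[CH:6]=[CH:3]\[CH:5]=[CH2:4]`. C2 is a saturated carbon that bears H2, a methyl group and the carbon carrying two methoxy groups, and it is joined to C6. From C6 a diene runs through C3 and C5 to the terminal methylene C4, with the groups on the C6 and C3 double bond drawn cis. In the product `COC(OC)/[C:2](C)=[CH:6]\[CH:3]=[CH:5]/[CH3:4]` the hydrogen has moved along the chain. H2-C2 breaks and H2-C4 forms, C2-C6 rises to a double bond, C6-C3 drops to a single bond, C3-C5 rises to a double bond, C5-C4 drops to a single bond, and C4 ends as a methyl group.

How high is the climb? The forecaster reasoned that the hydrogen would be only partly bonded at either end at the top, with the reorganisation spread over five carbons. It thought that the substituents on the tertiary C2 should weaken the bond to H2 and steady the delocalised arrangement somewhat, so the barrier was expected to lie below that of an unsubstituted diene. For the energy of reaction, the forecaster argued that a trisubstituted double bond with retained conjugation should make the product the more stable side.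

Before any number goes on the board, our convention: unless something else is named, an energy here is an electronic energy at ωB97M-V/def2-TZVP on geometries from B3LYP-D3(BJ)/def2-SVP in the gas phase, and a barrier is counted from the reactant at its lowest located minimum. For this saddle point we write down a 38.8 kcal/mol barrier in electronic energy above the reactant at its lowest located minimum at ωB97M-V/def2-TZVP//B3LYP-D3(BJ)/def2-SVP in the gas phase. On the height, then, the blind forecast of 33.0 kcal/mol for the barrier in electronic energy above the reactant at its lowest located minimum at ωB97M-V/def2-TZVP//B3LYP-D3(BJ)/def2-SVP in the gas phase came out 5.8 kcal/mol too low. The two sides are separated by a reaction energy of -1.9 kcal/mol in electronic energy between the separate, relaxed molecules of the two sides at ωB97M-V/def2-TZVP//B3LYP-D3(BJ)/def2-SVP in the gas phase. The blind forecast of -6.0 kcal/mol for the reaction energy in electronic energy between the separate, relaxed molecules of the two sides at ωB97M-V/def2-TZVP//B3LYP-D3(BJ)/def2-SVP in the gas phase came out 4.1 kcal/mol too low.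

Now we keep the saddle point and walk through the kinds of energy. With vibrations included at their ground level, we have a 35.7 kcal/mol barrier in electronic energy with zero-point energy above the reactant at its lowest located minimum at ωB97M-V/def2-TZVP//B3LYP-D3(BJ)/def2-SVP in the gas phase. Next comes a 35.1 kcal/mol barrier in enthalpy above the reactant at its lowest located minimum at ωB97M-V/def2-TZVP//B3LYP-D3(BJ)/def2-SVP in the gas phase. The step after that gives a 36.9 kcal/mol barrier in free energy (harmonic, 1 atm) above the reactant at its lowest located minimum at ωB97M-V/def2-TZVP//B3LYP-D3(BJ)/def2-SVP in the gas phase. The treatment after Grimme places the entropy of each vibration between that of a harmonic oscillator and that of a free rotor, the softer the vibration the closer to the rotor, while zero-point energy and enthalpy stay harmonic. With it we get a 36.5 kcal/mol barrier in free energy (low modes after Grimme, 1 atm) above the reactant at its lowest located minimum at ωB97M-V/def2-TZVP//B3LYP-D3(BJ)/def2-SVP in the gas phase. Changing the standard state leaves us with a 36.9 kcal/mol barrier in free energy (harmonic, 1 M) above the reactant at its lowest located minimum at ωB97M-V/def2-TZVP//B3LYP-D3(BJ)/def2-SVP in the gas phase.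

Last, the same geometries under other functionals: with the saddle point and the minima on both sides kept as optimised at B3LYP-D3(BJ)/def2-SVP, the barrier in electronic energy above the reactant at its lowest located minimum in the gas phase comes to 34.6 kcal/mol at B3LYP-D3(BJ)/def2-SVP, 38.2 kcal/mol at M06-2X/6-311+G(d,p), 33.7 kcal/mol at PBE0-D3(BJ)/def2-TZVP, 38.3 kcal/mol at ωB97X-D/6-311+G(d,p) and 38.8 kcal/mol at ωB97M-V/def2-TZVP.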